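`CO[C:9]1=[CH:1]CCC[C@@H:5]1[N:7]=[N+:3]=[N-:8]`

A: Start with the ring as drawn, which has six atoms. C9 carries a methoxy group and no hydrogen. A double bond joins C9 to C1, and C1 carries one hydrogen. On its other side C9 is bonded to C5, which carries one hydrogen and the azide group. That group is attached through N7, with N3 in the middle and N8 at its end. The three remaining ring atoms are plain methylene groups.

B: The formal charges sit on the azide group: positive on N3, negative on N8. Follow the chain from N8 through N3, N7, C5 and C9 to C1, and N8 and C1 stand at its two ends. The stereo mark on the left stands on C5.

A: Here is the step: `CO[C:9]1=[CH:1]CCC[C@@H:5]1[N:7]=[N+:3]=[N-:8]>>CO[C:9]1=[CH:5]CCC[C@H:1]1[N:8]=[N+:3]=[N-:7]`. The step drawn here, read from left to right, is a [3,3]-sigmatropic shift of an allylic azide (Winstein rearrangement). The two sides of this step are mirror images of one molecule, which a drawing without stereo marks does not show: the step is degenerate.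

B: Then read the bonds off the two sides. On the right N8 is bonded to C1, so N8-C1 forms and N7-C5 breaks. C5-C9 rises to a double bond, and C9-C1 drops to a single bond. The methoxy group stays on C9, and C5 now carries one hydrogen on a doubly bonded carbon. The stereo mark has moved to C1. N7 now stands at the end of the azide group and bears the formal negative charge, while N3 keeps the positive one.

A: Now for the calculation on this step. What follows is electronic energy at B3LYP-D3(BJ)/def2-SVP in the gas phase wherever nothing else is named, with each barrier counted from the minimum at the reactant end of the path. In the same way, the bond orders are of Wiberg's kind, in the IAO basis.

B: How long are N8-C1 and N7-C5 at a point near the start of the stretch, and what is the energy there?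

A: 3% into the stretch of the path in which the bonds change, the electronic energy at B3LYP-D3(BJ)/def2-SVP in the gas phase stands at 10.3 kcal/mol above the minimum at the reactant end of the path; N8-C1 is 2.79 Å long (bond order 0.03), N7-C5 is 1.55 Å long (0.86).

B: Where does the transition state lie?

A: The transition state comes at 53% of the stretch of the path in which the bonds change. Look at N8-C1 and N7-C5 at that place: 53% into the stretch of the path in which the bonds change, the electronic energy at B3LYP-D3(BJ)/def2-SVP in the gas phase stands at 26.8 kcal/mol above the minimum at the reactant end of the path; N8-C1 is 2.14 Å long (bond order 0.35), N7-C5 is 2.24 Å long (0.29). At 53% of that stretch the path is not yet at its end: the energy there lies 24.1 kcal/mol above the minimum at the product end of the path. The calculation gives a reaction energy of 2.7 kcal/mol in electronic energy between the minima at the two ends of the path at B3LYP-D3(BJ)/def2-SVP in the gas phase.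

B: How high is the barrier of the step?

A: The climb comes out as a 26.8 kcal/mol barrier in electronic energy above the minimum at the reactant end of the path at B3LYP-D3(BJ)/def2-SVP in the gas phase. Beside it stands a 30.1 kcal/mol barrier in electronic energy above the minimum at the reactant end of the path at ωB97M-V/def2-TZVP//B3LYP-D3(BJ)/def2-SVP in the gas phase.

B: Do N7-C5 and N8-C1 change together or one after the other?

A: Along the path N7-C5 changes before N8-C1.

B: Where along the stretch does each of the two bonds reach half of its change?

A: N7-C5 reaches half of its change at 38% of the stretch of the path in which the bonds change, and N8-C1 reaches half of its change at 63% of that stretch.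

B: Which of the two has come further at the transition state?

A: At the transition state, N7-C5 is further along than N8-C1.

B: And how far have the bond changes come there on average?

A: Judged by how far the bond changes have come at the transition state, 53% on average (under 40% early, over 60% late), the transition state is central; the per cent of the stretch says where it lies on the way, which is another measure.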